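The ring of atoms in which the bonds change is the ring of the sultine, and the reaction as drawn opens it: `CC(C)(C)O[C:9]1=[C:7](C)[CH2:1][S@@:5](=O)[O:3][CH2:2]1>>CC(C)(C)O[C:9]([C:7](C)=[CH2:1])=[CH2:2].O=[S:5]=[O:3]`.

The step drawn here, read from left to right, is a retro-hetero-Diels-Alder loss of sulfur dioxide from a sultine to a diene.

Which atoms make up that ring? The sultine `C[C:7]1=[C:9](OC(C)(C)C)[CH2:2][O:3][S@:5](=O)[CH2:1]1` has a ring of six atoms. Going round it, S5 is bonded to O3, O3 to C2, C2 to C9, C9 to C7, C7 to C1, and C1 back to S5. The one carbon-carbon double bond of the ring joins C7 and C9. Sulfur also carries a second oxygen, outside the ring, joined to it by a double bond, and the drawn structure gives S5 a defined configuration.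

What sits on these atoms? C1 and C2 are methylene carbons, each with two hydrogens; C1 is bonded to sulfur, and C2 to the ring oxygen O3. C7 bears a methyl group. C9 bears a tert-butoxy group through its oxygen, and that oxygen is bonded in turn to a carbon with three methyl groups. C1 therefore stands next to the carbon with the methyl group, and C2 next to the carbon with the tert-butoxy group.

Which bonds break? Two do, both of them in the ring: C1-S5 and C2-O3. They are the two bonds that tie the S5-O3 unit to the carbon chain. With them gone, S5, O3 and the second oxygen leave as sulfur dioxide `O=S=O`.

What happens to the other ring bonds? O3-S5 rises to a double bond, which gives sulfur its two double bonds to oxygen. In the carbon chain, C1-C7 rises to a double bond, C9-C2 rises to a double bond, and C7-C9 drops to a single bond.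

What is left of the sultine? The four carbons C1, C7, C9 and C2 now make up the open diene `[CH2:1]=[C:7](C)[C:9](=[CH2:2])OC(C)(C)C`, with the methylene carbons C1 and C2 at its two ends. The methyl group stays on C7, the tert-butoxy group stays on C9, and neither product has a ring.

A bond's progress is the share made of its change in Wiberg bond order from end to end of the path; the energies, electronic, in the gas phase, at B3LYP-D3(BJ)/def2-SVP, count from the minimum at the reactant end of the path. 19.2 kcal/mol up to the saddle point, +3.7 kcal/mol from end to end of the path. The saddle point in numbers: C1-S5 2.27 Å (bond order 0.44) and C2-O3 2.00 Å (bond order 0.38).

The 134 steps of its class, computed alike, have a median of 55% for how far the two breaking bonds have come at the saddle point, and eight of ten lie between 52% and 57%; here it is 54% on the mean: this step lies inside that span. Of these steps the half with a reaction energy of +6.8 kcal/mol or under has its saddle points at a median of 54%, the other half at 56%: in this class the bonds have come less far at the saddle points of the less uphill steps; this step is of the less uphill half. Its class beside two others computed alike, in the order of their median reaction energies; each gives that median and the median of how far the bonds have come at the saddle points: 44 steps of the kind a [2+2] cycloaddition of a ketene with an alkyne to a cyclobutenone: -40.1 kcal/mol, 42%; 376 steps of the kind a [2+2] cycloaddition of a ketene with a carbonyl compound to a beta-lactone: -30.4 kcal/mol, 34%; this step's own class, 134 steps: +6.8 kcal/mol, 55%. Within 3 points of the median of this step's class: there lie eight of ten or more of its steps, and so much a next step of the class has to allow for; less far the less uphill that next step is. The transition state computed for this step is the exo one.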